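`C[C:6]([CH:5]=[CH2:4])=[CH2:9].N#C[C:8]#[C:7]C#N>>C[C:6]1=[CH:5][CH2:4][C:8](C#N)=[C:7](C#N)[CH2:9]1`

`Cl[C:6]([CH:5]=[CH2:4])=[CH2:9].N#C[C:8]#[C:7]C#N>>N#C[C:8]1=[C:7](C#N)[CH2:9][C:6](Cl)=[CH:5][CH2:4]1`

Taken from left to right as drawn, the one reaction is a Diels-Alder reaction with an alkyne as the dienophile and so is the other.

The single change between the two structures is the group on C6: a methyl group in the methyl member, a chlorine atom in the chloro member. On the left-hand side of each reaction stand two molecules. One is a diene, with double bonds C4-C5 and C6-C9 joined through the single bond C5-C6. The other, the same in both members, is an alkyne with its triple bond between C7 and C8 and one cyano group on each of these two atoms. On the right-hand side stands one molecule, a ring of six atoms: C4, C5, C6, C9, C7 and C8. Two bonds form, C4-C8 and C9-C7, and the left-hand side has neither. C4-C5 drops to a single bond, C6-C9 drops to a single bond, and C5-C6 rises to a double bond. C8-C7, triple on the left-hand side, is double on the right-hand side. No two atoms bonded on the left-hand side are parted on the right-hand side. The changed group sits on C6 on both sides, directly on an atom whose bonds change. C6 is an end of neither new bond. Its neighbour C9 is an end of C9-C7, and C4, C7 and C8 are not bonded to C6.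

Lower means more negative or less positive, and a lower member is named only where the two differ by more than 1.0 kcal/mol; the four reaction energies are electronic energies, computed at B3LYP-D3(BJ)/def2-SVP; for both members the reaction energy is taken between the separate, relaxed molecules of the two sides, right-hand side less left-hand side; the same structures, those optimised in the gas phase, are used in both media.

The methyl member's reaction energy in the gas phase amounts to -68.5 kcal/mol, the chloro member's to -67.0 kcal/mol; the methyl member's reaction energy is the lower of the two, by 1.5 kcal/mol.

The methyl member has a reaction energy of -71.8 kcal/mol in a conductor-like polarizable continuum model of acetonitrile, the chloro member one of -70.3 kcal/mol, so that the methyl member lies 1.5 kcal/mol lower.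

Run the chloro member's reaction forwards and the methyl member's backwards, on paper: the energy of that exchange is the chloro member's reaction energy less the methyl member's.

Between the gas phase and the conductor-like model of acetonitrile the shifts in reaction energy are -3.3 kcal/mol for the methyl member, -3.3 kcal/mol for the chloro member; the difference is +1.5 kcal/mol both times: unchanged to the tenth.

For this class the count runs over 67 pairs, which draw on 89 reactions: a pair's difference changes by a median of 0.4 kcal/mol, against 1.1 kcal/mol for a reaction energy alone, both as sizes; in eight pairs out of ten the change is 0.9 kcal/mol or less; 53 pairs can be ranked in the gas phase, and in the conductor-like model of acetonitrile the ranking is unchanged in 46, reversed in none and lost, as too close, in 7; this pair was itself counted.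

For one more pair from the class, the difference in the gas phase is kept as the estimate in the conductor-like model of acetonitrile, with 0.9 kcal/mol either way covering eight cases out of ten; of the 53 ranked pairs the ranking survives in 46; for a single reaction energy the median shift is 1.1 kcal/mol, two times the difference's 0.4 kcal/mol or more; agreement between the two settings is counted; the accuracy of the continuum model is a separate matter.

The rule holds exactly here: the difference is the same to the tenth at both settings; the methyl member stays the lower member, in the gas phase and in the conductor-like model of acetonitrile.

How often such an estimate holds was counted on some computed cases of the class; for further cases it may hold less often.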